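`O=[N+]([O-])c1ccc([N:5]=[N+:6]=[N-:7])cc1.CO[C:3](C)=[CH2:8]`

I start with what sits on the reacting atoms. C3 carries a methoxy group and a methyl group, and the methoxy oxygen is bonded directly to C3. C3 is double-bonded to C8, a methylene end with two hydrogens and no other group. N5 carries a benzene ring, and that ring has a nitro group para to N5. N6 stands in the middle of the azide chain, bonded to N5 and N7. N7 is the terminal nitrogen and carries no substituent. As drawn, N6 has a formal plus charge and N7 a formal minus charge. Now I write the whole step out: `O=[N+]([O-])c1ccc([N:5]=[N+:6]=[N-:7])cc1.CO[C:3](C)=[CH2:8]>>CO[C@@:3]1(C)[N:7]=[N:6][N:5](c2ccc([N+](=O)[O-])cc2)[CH2:8]1`.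

As drawn, from left to right, this step is a 1,3-dipolar cycloaddition of an azide to an alkene.

Next I count what must change. Two bonds form: N5-C8 and N7-C3. So N5 bonds to the methylene end, and N7 bonds to the carbon with the methoxy and methyl groups. The drawn product has a ring of five atoms: C3, N7, N6, N5 and C8. C8-C3 drops to a single bond. N5-N6 drops to a single bond. In the product as drawn, C3 keeps its methoxy and methyl groups, and N5 keeps its benzene ring. N5 now has three neighbours: N6, C8 and a ring carbon. N6 and N7 carry no formal charge there.

The drawing leaves three things open, and I take them one at a time. I need my terms fixed before I walk the path. What follows is electronic energy at B3LYP-D3(BJ)/def2-SVP in the gas phase, with each barrier counted from the complex of the two partners, wherever nothing else is named. The bond orders are of Wiberg's kind, in the IAO basis.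

I look at N5-C8 and N7-C3. 2% into the stretch of the path in which the bonds change, the electronic energy at B3LYP-D3(BJ)/def2-SVP in the gas phase stands at 14.1 kcal/mol above the complex of the two partners; N5-C8 is 2.51 Å long (bond order 0.06), N7-C3 is 2.67 Å long (0.05).

Where does the transition state lie? The transition state comes at 42% of the stretch of the path in which the bonds change.

How high does it stand? The calculation gives a barrier of 22.4 kcal/mol in electronic energy above the complex of the two partners at B3LYP-D3(BJ)/def2-SVP in the gas phase. Beside it stands a barrier of 27.3 kcal/mol in electronic energy above the complex of the two partners at ωB97M-V/def2-TZVP//B3LYP-D3(BJ)/def2-SVP in the gas phase.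

How far have the two forming bonds come there? At the transition state the two forming bonds stand, on average, at 34% of their change in bond order; under 40% counts as early and over 60% as late, so it is early; the per cent of the stretch measures something else, the place on the way. The path has a single stage.

I turn to N5-C8 and N7-C3 once more, on the product side of the saddle. 75% into the stretch of the path in which the bonds change, the electronic energy at B3LYP-D3(BJ)/def2-SVP in the gas phase stands at 10.2 kcal/mol above the complex of the two partners; N5-C8 is 1.83 Å long (bond order 0.73), N7-C3 is 1.82 Å long (0.70). From the point at 75% of that stretch the energy has 32.9 kcal/mol yet to fall to the minimum at the product end of the path. The whole path has a reaction energy that comes to -22.7 kcal/mol in electronic energy between the minima at the two ends of the path at B3LYP-D3(BJ)/def2-SVP in the gas phase.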